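I write them down ahead of anything else: `[H]/N=[CH:2]\C.N[CH:9]=[O:7]>>[H]/N=[C:2](\C)[O:7][CH2:9]N` is the first reaction, and `N[C:1](O)=[O:10].C[C:11](C)=[CH2:3]>>C[C:11]1(C)[C:1](N)(O)[O:10][CH2:3]1` is the second reaction. Now I look at the drawings and nothing but the drawings.

I take the first reaction. On the left stand the imine `[H]/N=[CH:2]\C` and formamide `N[CH:9]=[O:7]`. I start at the imine. C2 bears a methyl group and H2, and a double bond runs from C2 to a nitrogen that carries a hydrogen of its own. Next, formamide. C9 bears an amino group and a hydrogen, and a double bond runs from C9 to O7. On the right stands `[H]/N=[C:2](\C)[O:7][CH2:9]N`. I trace the atoms across, one at a time.

The former H2 is on C9 now. That settles two changes: C2-H2 breaks and H2-C9 forms. O7 is on C2 now. C2-O7 forms. C9-O7 drops to a single bond. I count two bonds that form and one that breaks, and I write that down.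

What does each carbon end up with? C2 has traded H2 for O7. It keeps its methyl group and its double bond to nitrogen. C9 has lost its double bond to O7 and now carries the former H2, its own hydrogen, the amino group and O7. The new thing in the product is a chain that runs from C2 through O7 to C9. The other hydrogens sit on the methyl group, on the imine nitrogen, on C9 and on the amino group, and they stay put. In the calculation the reacting atoms C2, H2, C9 and O7 form a ring of four atoms at the transition state.

The level is ωB97M-V/def2-TZVP on geometries from B3LYP-D3(BJ)/def2-SVP in the gas phase throughout; each barrier is counted from the separated molecules. Zero-point and thermal terms come from a frequency calculation at B3LYP-D3(BJ)/def2-SVP, at 298.15 K. From electronic energy to free energy, the first reaction's barrier in kcal/mol reads 71.2 (electronic energy), 70.7 (zero-point energy added), 69.5 (enthalpy), 82.9 (free energy, harmonic, 1 atm), 81.1 (free energy, low modes after Grimme, 1 M).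

Now the second reaction. Carbamic acid `N[C:1](O)=[O:10]` carries an amino group and a hydroxy group on C1, with a double bond from C1 to O10. Isobutene `C[C:11](C)=[CH2:3]` carries two methyl groups on C11, with a double bond from C11 to the methylene end C3. On the right stands `C[C:11]1(C)[C:1](N)(O)[O:10][CH2:3]1`. Again I go atom by atom.

C1 is bonded to C11 now. C11-C1 forms. O10 is bonded to C3 now. C3-O10 forms. C11-C3 drops to a single bond, and C1-O10 drops to a single bond. I find two bonds that form, and nothing in the drawing breaks.

The hydrogens sit on the amino group, the hydroxy group, the two methyl groups and C3, and they keep those places in the product. The product has a ring of four atoms: C11, C1, O10 and C3. Inside that ring C1 carries the amino and hydroxy groups, and C11 carries the two methyl groups. The new thing here is the ring itself. At the transition state the calculation has C11, C1, O10 and C3 as the reacting atoms, in a ring of four atoms.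

The second reaction's barrier in kcal/mol: electronic energy 68.6; with zero-point energy 69.0; enthalpy 68.3; free energy (harmonic, 1 atm) 81.2; free energy (low modes after Grimme, 1 M) 79.7. From 1 atm to 1 M both free-energy barriers fall by 1.9 kcal/mol at 298.15 K (RT ln 24.46): in each reaction two molecules become one saddle point. The low modes' treatment after Grimme moves the first reaction's barrier by about 0.0 and the second's by about +0.4 kcal/mol in the last step, apart from the standard state.

Back to the drawings. Formamide and carbamic acid each bear an amino group on the carbon of a carbon-oxygen double bond. In each drawing that double bond ends as a single bond, and its oxygen gains a new bond to a carbon of the partner. Its carbon picks up a hydrogen from the imine in one drawing and a carbon of isobutene in the other. The imine keeps its double bond to nitrogen, while isobutene gives up its double bond between carbons. The imine route ends in an open chain, the isobutene route in a ring. Across the two drawings I note that in the first reaction a hydrogen is among the atoms whose bonds form or break, in the second reaction none is; both start from two molecules and end as one; the two are paired because their electronic barriers lie within 5.0 kcal/mol, their heavy atoms within three, they share no molecule and are not of one class. In electronic energy the first reaction's barrier is the higher by 2.6 kcal/mol, in free energy (low modes after Grimme, 1 M) by 1.4 kcal/mol: the gap has shrunk by 1.2 kcal/mol. Zero-point energy gives -0.9, the step to enthalpy -0.5, the step to free energy +0.5 and the last step -0.3 kcal/mol to the first reaction's barrier less the second's; a plus raises the first reaction's barrier against the second's. No other step moves the gap as far as zero-point energy does; in 57 of every 100 pairs of this kind (a hydrogen at the changing bonds in one reaction alone; both from two molecules to one) chosen as this one is, computed alike, in which one step leads at all, the same step leads. Zero-point energy shifts the first reaction's barrier by -0.5 and the second reaction's by +0.4 kcal/mol; the lower of the two steps is the first reaction's.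

On the imine, C2-H2 sits at the carbon that also bears the methyl group and the double bond to nitrogen, and it is the bond that breaks. Before anything changes the first reaction has eight bonds to hydrogen as drawn, the second eleven. The first reaction has eight modes above 2,500 cm-1 in the two separate molecules and seven at the saddle point; the second has eleven and eleven; in both the first count equals the number of bonds to hydrogen atoms; C2-H2, the one bond to hydrogen that breaks in the first reaction, stands beside one such mode that is missing at its saddle point; the second reaction has no bond to hydrogen that breaks and keeps every such mode. The modes above 2,500 cm-1 move the first reaction's barrier by -3.8 and the second's by -0.5 kcal/mol: the first reaction's part is the lower; all other modes together move the first's by +3.3 and the second's by +0.9 kcal/mol. In the first reaction all other modes together give back about what the modes above 2,500 cm-1 take. As in 67 of 100 pairs of this kind, the reaction with a hydrogen among the atoms whose bonds form or break has the lower zero-point step; this share is counted over all pairs of the kind, and asks only which zero-point step is the lower.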